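`C[CH:4](C)[S:9][S@:3](c1cccc(Cl)c1)=[O:7]`

Start with the drawing, and walk along the chain one atom at a time. C4 carries two methyl groups and one hydrogen, H4, and it is bonded to S9. S9 is bonded to S3, and S3 bears the doubly bonded oxygen O7 and a benzene ring with one chlorine on it. Here is the reaction as drawn: `C[CH:4](C)[S:9][S@:3](c1cccc(Cl)c1)=[O:7]>>C[C:4](C)=[S:9].Clc1cccc([S:3][OH:7])c1`.

As drawn, from left to right, this step is a syn elimination of a thiosulfinate over five centres, giving a thiocarbonyl compound and a sulfenic acid.

What must change? The H4-O7 bond forms, the H4-C4 bond breaks and the S9-S3 bond breaks. C4-S9 rises to a double bond, and S3-O7 drops to a single bond. Count round the reacting atoms O7, H4, C4, S9 and S3, and you have a ring of five atoms at the transition state.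

How high should that climb be? The forecaster reasoned that the weak, long sulfur-sulfur bond would loosen readily. It expected the two methyl groups on C4 to ease the departure of H4. It expected the weak new carbon-sulfur pi bond to give limited driving force. The forecaster thought the five-membered cycle would keep the barrier from being low.

And the overall energy? The forecaster reasoned that a sulfur-sulfur bond and a strong carbon-hydrogen bond would be traded for an oxygen-hydrogen bond and a weak carbon-sulfur pi bond. It reasoned that entropy would give no help in electronic energy, even with one molecule going to two fragments. The forecaster concluded that the step would run uphill.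

Now you can turn to the calculation: here the level is ωB97M-V/def2-TZVP//B3LYP-D3(BJ)/def2-SVP in the gas phase, energies are told in electronic energy and a barrier is measured from the reactant at its lowest located minimum, save where something else is named. The calculation gives a barrier that comes to 29.9 kcal/mol above the reactant at its lowest located minimum, in electronic energy at ωB97M-V/def2-TZVP//B3LYP-D3(BJ)/def2-SVP in the gas phase. The blind forecast of 29.0 kcal/mol for the barrier in electronic energy above the reactant at its lowest located minimum at ωB97M-V/def2-TZVP//B3LYP-D3(BJ)/def2-SVP in the gas phase was 0.9 kcal/mol too low, which counts as a hit.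

From where is that climb counted? You have a second starting point in the path itself, and from there the computed climb is a barrier that comes to 29.9 kcal/mol above the minimum at the reactant end of the path, in electronic energy at ωB97M-V/def2-TZVP//B3LYP-D3(BJ)/def2-SVP in the gas phase.

What happens when you change the method? Level after level on the same structures (the saddle point and the minima on both sides, from B3LYP-D3(BJ)/def2-SVP), the barrier in electronic energy above the reactant at its lowest located minimum in the gas phase reads 17.2 kcal/mol at B3LYP-D3(BJ)/def2-SVP, 23.2 kcal/mol at M06-2X/6-31G(d), 17.9 kcal/mol at PBE0-D3(BJ)/def2-SVP, 30.0 kcal/mol at ωB97X-D/def2-TZVP and 29.9 kcal/mol at ωB97M-V/def2-TZVP. Take the shifts in the order of that row. Your first comparison is this: set against B3LYP-D3(BJ)/def2-SVP, M06-2X/6-31G(d)//B3LYP-D3(BJ)/def2-SVP raises the barrier, counted from the reactant at its lowest located minimum, by 6.0 kcal/mol; both barriers are in electronic energy in the gas phase. Next in the row, set against B3LYP-D3(BJ)/def2-SVP, PBE0-D3(BJ)/def2-SVP//B3LYP-D3(BJ)/def2-SVP moves the barrier, counted from the reactant at its lowest located minimum, by 0.7 kcal/mol: the two values count as about the same; both barriers are in electronic energy in the gas phase. Finally, set against B3LYP-D3(BJ)/def2-SVP, ωB97X-D/def2-TZVP//B3LYP-D3(BJ)/def2-SVP raises the barrier, counted from the reactant at its lowest located minimum, by 12.8 kcal/mol; both barriers are in electronic energy in the gas phase.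

Where does the step lead? The path ends with a 6.1 kcal/mol reaction energy between the minima at the two ends of the path, in electronic energy at ωB97M-V/def2-TZVP//B3LYP-D3(BJ)/def2-SVP in the gas phase. The same path also carries a -3.8 kcal/mol reaction energy between the minima at the two ends of the path, in electronic energy at B3LYP-D3(BJ)/def2-SVP in the gas phase. The separated products show a 16.2 kcal/mol reaction energy between the separate, relaxed molecules of the two sides, in electronic energy at ωB97M-V/def2-TZVP//B3LYP-D3(BJ)/def2-SVP in the gas phase. The blind forecast of 13.0 kcal/mol for the reaction energy in electronic energy between the separate, relaxed molecules of the two sides at ωB97M-V/def2-TZVP//B3LYP-D3(BJ)/def2-SVP in the gas phase was 3.2 kcal/mol too low.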